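What the forecaster could see was a pair of drawn structures, the bonds that change between them, and the question asked; no energy and no distance from the calculation was in view. The reactant `C[C:2]1=[C:3](O)[C:9](=[O:6])[N:5](C)C1` is a five-membered ring that holds the nitrogen N5, the carbonyl carbon C9, the hydroxyl-bearing carbon C3, the methyl-bearing carbon C2 and one methylene group. In the product `C[N:5]1C[C@:2]1(C)[C:3](O)=[C:9]=[O:6]` the nitrogen sits in a three-membered ring made of N5, C2 and that same methylene carbon, and C2 carries a side chain in which C3 and C9 are joined by a double bond and C9 keeps its double bond to O6. Read with labels, the step is `C[C:2]1=[C:3](O)[C:9](=[O:6])[N:5](C)C1>>C[C@:2]1([C:3](O)=[C:9]=[O:6])C[N:5]1C`. N5-C2 forms and N5-C9 breaks. The ring double bond C3-C2 drops to a single bond, and C9-C3 rises to a double bond. The reacting atoms N5, C9, C3 and C2 make up a ring of four.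

From these structures the forecaster reasoned that the nitrogen would have to leave a carbonyl carbon to which its lone pair is delocalised. It thought that the hydroxyl group on C3 would add further conjugation to be given up. The forecaster judged both parts of the product, the small ring and the cumulated side chain, to be high in energy, and it expected a costly step on that ground. The forecaster argued that the two methyl groups would offer nothing to offset this cost. The forecaster concluded that a transition state on such a climb should lie late, close to the product in its look. For the two partial bonds to nitrogen it expected stretched contacts of nearly equal length, and it guessed that the forming one would be slightly the shorter because the nitrogen should already be committed to the new ring.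

The geometry comes before any energy. In the calculation the path runs in one stage, and along the path N5-C2 and N5-C9 change together. The forming bond can be followed to its end point, and the calculation gives N5-C2 measuring 1.79 Å at the transition state and N5-C2 measuring 1.46 Å at the product end of the path. On this contact, the blind forecast of 1.92 Å for N5-C2 at the transition state was 0.13 Å too long, which counts as a hit. The breaking bond starts from the amide value, and the calculation gives N5-C9 measuring 1.37 Å at the reactant end of the path and N5-C9 measuring 1.67 Å at the transition state. On this second contact, the forecast of 1.98 Å for N5-C9 was 0.31 Å too long. Set side by side, N5-C9 at the transition state, 1.67 Å, is shorter than N5-C2, 1.79 Å. The guess that the forming bond would be the shorter of the two does not hold.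

Distances alone leave open how much bonding each contact carries, and for that a convention is needed: by bond order is meant the Wiberg bond order in the IAO basis, by charge the IAO charge, at B3LYP-D3(BJ)/def2-SVP. The calculation assigns the two bonds to nitrogen an N5-C2 bond order of 0.58 at the transition state and an N5-C9 bond order of 0.65. The carbon frame of the four-membered array has a C3-C2 bond order of 1.09 and a C9-C3 bond order of 1.39, and the carbonyl group has a C9-O6 bond order of 1.72. Expressed as progress, N5-C2 has covered 60% of the way to its product bond order, while N5-C9 has covered 47% of the way to its product bond order. According to the calculation, the two forming and breaking bonds have made 53% of their change in bond order on average. On the place of the saddle point along the path, the blind forecast that the transition state would be late does not hold: the saddle point is central.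

There remains the height of the saddle point. A convention applies here as well: energies are given in electronic energy at ωB97M-V/def2-TZVP//B3LYP-D3(BJ)/def2-SVP in the gas phase, unless something else is named, and a barrier is counted from the minimum at the reactant end of the path. Between the two ends of the path the calculation finds a 68.4 kcal/mol reaction energy in electronic energy between the minima at the two ends of the path at ωB97M-V/def2-TZVP//B3LYP-D3(BJ)/def2-SVP in the gas phase. Two other functionals were applied to the same geometries, and the calculation gives a barrier in electronic energy above the minimum at the reactant end of the path at B3LYP-D3(BJ)/def2-SVP in the gas phase that comes to 94.3 kcal/mol. The second of them gives a barrier in electronic energy above the minimum at the reactant end of the path at M06-2X/def2-TZVP//B3LYP-D3(BJ)/def2-SVP in the gas phase that comes to 93.8 kcal/mol. The reference treatment yields a barrier in electronic energy above the minimum at the reactant end of the path at ωB97M-V/def2-TZVP//B3LYP-D3(BJ)/def2-SVP in the gas phase that comes to 93.4 kcal/mol. On this quantity, the blind forecast of 63.0 kcal/mol for the barrier in electronic energy above the minimum at the reactant end of the path at ωB97M-V/def2-TZVP//B3LYP-D3(BJ)/def2-SVP in the gas phase was 30.4 kcal/mol too low.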